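I start with the drawing: `COC[C:7]#[CH:6].C1CO[BH:3]O1>>COC/[CH:7]=[CH:6]/[B:3]1OCCO1`. C6 is the open end of the triple bond and carries one hydrogen. C7 carries a methylene group, and that group holds a methoxy group. The boron partner is a five-membered ring of boron, two oxygens and two carbons. B3 sits between those two oxygens and carries H3. Reading across the arrow, C6-B3 forms, C7-H3 forms and B3-H3 breaks.

The step drawn here, read from left to right, is a hydroboration of an alkyne by a free monomeric borane, boron and hydrogen adding to one side over four centres.

Before I plan around a barrier for this step, I want some plain answers. Which number do I quote as the barrier? How far does it move with the kind of energy, and with the method? What does a solvent model do to it?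

Unless something else is named, barriers are counted from the separated molecules and given in electronic energy, in the gas phase, at ωB97M-V/def2-TZVP//B3LYP-D3(BJ)/def2-SVP. The starting figure for this saddle point is a 32.2 kcal/mol barrier above the separated molecules, in electronic energy at ωB97M-V/def2-TZVP//B3LYP-D3(BJ)/def2-SVP in the gas phase.

Zero-point energy is the next correction, and the step stands at a 32.3 kcal/mol barrier above the separated molecules, in electronic energy with zero-point energy at ωB97M-V/def2-TZVP//B3LYP-D3(BJ)/def2-SVP in the gas phase. Enthalpy comes after that, with a 31.7 kcal/mol barrier above the separated molecules, in enthalpy at ωB97M-V/def2-TZVP//B3LYP-D3(BJ)/def2-SVP in the gas phase. Free energy is the number many of us reach for, and here the calculation has a 44.4 kcal/mol barrier above the separated molecules, in free energy (harmonic, 1 atm) at ωB97M-V/def2-TZVP//B3LYP-D3(BJ)/def2-SVP in the gas phase.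

The treatment of low modes after Grimme gives each vibration an entropy between that of a harmonic oscillator and that of a free rotor, nearer the rotor the softer the vibration, and it leaves zero-point energy and enthalpy harmonic. With that treatment the step shows a 44.9 kcal/mol barrier above the separated molecules, in free energy (low modes after Grimme, 1 atm) at ωB97M-V/def2-TZVP//B3LYP-D3(BJ)/def2-SVP in the gas phase.

The standard state is one more choice. Switching it brings a 42.5 kcal/mol barrier above the separated molecules, in free energy (harmonic, 1 M) at ωB97M-V/def2-TZVP//B3LYP-D3(BJ)/def2-SVP in the gas phase. With the low modes handled as above, the switch brings a 43.0 kcal/mol barrier above the separated molecules, in free energy (low modes after Grimme, 1 M) at ωB97M-V/def2-TZVP//B3LYP-D3(BJ)/def2-SVP in the gas phase.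

Now I keep the geometries and swap the method. Side by side, one set of structures, the saddle point and the minima on both sides as optimised at B3LYP-D3(BJ)/def2-SVP, gives a barrier in electronic energy above the separated molecules in the gas phase of 29.8 kcal/mol at B3LYP-D3(BJ)/def2-SVP, 23.2 kcal/mol at PBE0-D3(BJ)/def2-SVP, 32.4 kcal/mol at ωB97X-D/6-311+G(d,p), 32.9 kcal/mol at ωB97X-D/def2-TZVP and 32.2 kcal/mol at ωB97M-V/def2-TZVP. Taken one at a time, set against B3LYP-D3(BJ)/def2-SVP, PBE0-D3(BJ)/def2-SVP//B3LYP-D3(BJ)/def2-SVP lowers the barrier, counted from the separated molecules, by 6.6 kcal/mol; both barriers are in electronic energy in the gas phase. Next in line, set against B3LYP-D3(BJ)/def2-SVP, ωB97X-D/6-311+G(d,p)//B3LYP-D3(BJ)/def2-SVP raises the barrier, counted from the separated molecules, by 2.6 kcal/mol; both barriers are in electronic energy in the gas phase. For the remaining comparison, set against B3LYP-D3(BJ)/def2-SVP, ωB97X-D/def2-TZVP//B3LYP-D3(BJ)/def2-SVP raises the barrier, counted from the separated molecules, by 3.1 kcal/mol; both barriers are in electronic energy in the gas phase.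

Solvent models come last. With the first of them, the barrier, counted from the separated molecules, moves by 0.6 kcal/mol on the way from the gas phase into a conductor-like polarizable continuum model of acetonitrile, at B3LYP-D3(BJ)/def2-SVP, in electronic energy: the two values count as about the same. Changing the model, the barrier, counted from the separated molecules, moves by 0.4 kcal/mol on the way from the gas phase into the SMD (solvation model based on density) continuum model of acetonitrile, at B3LYP-D3(BJ)/def2-SVP, in electronic energy: the two values count as about the same. Turning to the other solvent, the barrier, counted from the separated molecules, moves by 0.3 kcal/mol on the way from the gas phase into a conductor-like polarizable continuum model of toluene, at B3LYP-D3(BJ)/def2-SVP, in electronic energy: the two values count as about the same. With its second model, the barrier, counted from the separated molecules, moves by 0.2 kcal/mol on the way from the gas phase into the SMD (solvation model based on density) continuum model of toluene, at B3LYP-D3(BJ)/def2-SVP, in electronic energy: the two values count as about the same.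

Where does the step lead? The product `COC/[CH:7]=[CH:6]/[B:3]1OCCO1` has the boron ring on C6 and the former H3 on C7.

The step has a reaction energy of -44.7 kcal/mol between the minima at the two ends of the path, in electronic energy at B3LYP-D3(BJ)/def2-SVP in the gas phase.

The path shows a reaction energy of -43.9 kcal/mol between the minima at the two ends of the path, in electronic energy at ωB97M-V/def2-TZVP//B3LYP-D3(BJ)/def2-SVP in the gas phase.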